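`N[C:5](=O)[N:6](N)[C:9](O)=[O:3]`

I start with the ring in which the bonds change. At the saddle point the reacting atoms close a ring of four atoms: C5, N6, C9 and O3. I read the reactant, `N[C:5](=O)[N:6](N)[C:9](O)=[O:3]`. N6 sits in the middle. It carries an amino group, the carbamoyl carbon C5 and the carboxyl carbon C9. O3 is the doubly bonded oxygen on C9.

Now the product, `N[C:5](=O)[O:3]/[C:9](O)=[N:6]/N`. C5 has left N6 and sits on O3. I commit to the bond list. C5-O3 forms. N6-C5 breaks. N6-C9 rises to a double bond. C9-O3 drops to a single bond. The carbamoyl group moves from nitrogen to oxygen across C9, all in the same step.

The whole step is `N[C:5](=O)[N:6](N)[C:9](O)=[O:3]>>N[C:5](=O)[O:3]/[C:9](O)=[N:6]/N`. The saddle point and the minima on both sides were optimised at B3LYP-D3(BJ)/def2-SVP, in the gas phase. Every other level is a single point on those geometries.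

What is open? How high is the barrier for this migration? What does each of the other levels give for it? How many kcal/mol lie between the two minima? How does the barrier move when the level changes?

I need a convention for the energies: unless something else is named, an energy here is an electronic energy at B3LYP-D3(BJ)/def2-SVP in the gas phase, and a barrier is counted from the minimum at the reactant end of the path.

Barriers come next in my plan, one functional after another. The calculation finds that with the saddle point and the minima on both sides kept as optimised at B3LYP-D3(BJ)/def2-SVP, the barrier in electronic energy above the minimum at the reactant end of the path in the gas phase comes to 56.2 kcal/mol at B3LYP/def2-SVP, 57.0 kcal/mol at M06-2X/def2-TZVP, 55.2 kcal/mol at ωB97M-V/def2-TZVP and 56.9 kcal/mol at B3LYP-D3(BJ)/def2-SVP.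

Now the reaction energies, in the same order of levels. At the geometry's own level the calculation gives a reaction energy of 24.0 kcal/mol in electronic energy between the minima at the two ends of the path at B3LYP-D3(BJ)/def2-SVP in the gas phase. With the dispersion term left out it gives a reaction energy of 22.7 kcal/mol in electronic energy between the minima at the two ends of the path at B3LYP/def2-SVP//B3LYP-D3(BJ)/def2-SVP in the gas phase. The next functional gives a reaction energy of 21.5 kcal/mol in electronic energy between the minima at the two ends of the path at M06-2X/def2-TZVP//B3LYP-D3(BJ)/def2-SVP in the gas phase. The remaining one gives a reaction energy of 22.6 kcal/mol in electronic energy between the minima at the two ends of the path at ωB97M-V/def2-TZVP//B3LYP-D3(BJ)/def2-SVP in the gas phase.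

Now the shifts against the geometry's own level. I take the dispersion term by itself: at B3LYP-D3(BJ)/def2-SVP, in electronic energy, the D3(BJ) dispersion term moves the barrier, counted from the minimum at the reactant end of the path, by 0.7 kcal/mol, which counts as about the same. Then I change functional and basis set, and going from B3LYP-D3(BJ)/def2-SVP to M06-2X/def2-TZVP//B3LYP-D3(BJ)/def2-SVP, in electronic energy in the gas phase, moves the barrier, counted from the minimum at the reactant end of the path, by 0.1 kcal/mol, which counts as about the same. For the remaining level, going from B3LYP-D3(BJ)/def2-SVP to ωB97M-V/def2-TZVP//B3LYP-D3(BJ)/def2-SVP, in electronic energy in the gas phase, lowers the barrier, counted from the minimum at the reactant end of the path, by 1.7 kcal/mol.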